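Bonds to make in `CC=[C:9]=[O:7].C[C:8](F)=[C:6]=O>>C/C=[C:9]1\[O:7][C:6](=O)[C@:8]1(C)F`: C8-C9 and C6-O7. No bond breaks outright. C8-C6 drops to a single bond, and C9-O7 drops to a single bond. So the count is two bonds formed and two double bonds turned into single ones, and every atom keeps the neighbours it started with.

Now the partners. `CC=[C:9]=[O:7]` is a ketene: C9 is its central carbon, with one double bond to O7 and one to a carbon carrying a methyl group and a hydrogen. `C[C:8](F)=[C:6]=O` is a ketene too: C8 is its end carbon, carrying a methyl group and a fluorine, and C6 is its central carbon, double-bonded to C8 and to an unlabelled oxygen.

So each partner offers a different double bond. In the methyl ketene it is C9-O7, and the carbon-carbon double bond at C9 stays in place as the exocyclic double bond of the product. In the fluoro ketene it is C8-C6, and the carbon-oxygen double bond at C6 stays in place as a carbonyl group.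

Tracing the ring: C8 joins C9 through one new bond, C9 joins O7, O7 joins C6 through the other new bond, and C6 joins C8. That makes four ring atoms, so `C/C=[C:9]1\[O:7][C:6](=O)[C@:8]1(C)F` is a four-membered lactone, with O7 as the ring oxygen and C6 as the carbonyl carbon. Neither partner holds a ring, and the product keeps every atom of both. C8 carries four different groups in the product: the methyl group, the fluorine, C9 and C6. It is drawn with one defined configuration, and the exocyclic double bond at C9 is drawn with a defined geometry.

The drawings stop there: the height of the barrier takes a calculation.

Energies are electronic, at B3LYP-D3(BJ)/def2-SVP; the barrier is counted from the complex of the two partners; each number in a solvent rests on single points at the gas-phase geometries and is set against the gas phase; 0.5 kcal/mol or less counts as about the same. For this step the calculation finds a barrier of 16.0 kcal/mol in the gas phase. With the conductor-like model, acetonitrile lowers the barrier by 3.9 kcal/mol; toluene lowers it by 2.0 kcal/mol. With SMD, acetonitrile lowers the barrier by 3.6 kcal/mol; toluene lowers it by 1.5 kcal/mol. For each solvent the two continuum models, the conductor-like one and SMD, give barriers within 0.5 kcal/mol of each other. Charges are IAO charges. The labelled atoms are the central ketene carbons C6 and C9, the end carbon C8 with its methyl group and fluorine, and O7, the oxygen on C9: at them C8-C9 forms, C6-O7 forms, C8-C6 drops to a single bond and C9-O7 drops to a single bond. At the transition state the labelled atoms bear 0.30 e more charge, signs aside, than at the reactant end of the path. Of every 100 steps computed alike whose labelled atoms bear over 0.10 e more charge, signs aside, at the transition state, acetonitrile in the conductor-like model lowers the barrier in 71, leaves it about the same in 20 and raises it in 9: this step is one of the 71 with the lower barrier; in SMD acetonitrile lowers this step's barrier.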